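What barrier and what transition state belong to the step `c1cc[n:1]cc1.C1CC1[CH2:3][Cl:6]>>c1cc[n+:1]([CH2:3]C2CC2)cc1.[Cl-:6]`?

The forecaster pictured N1 attacking the primary carbon C3 from the side opposite Cl6. As drawn, from left to right, this step is a Menshutkin-type alkylation of an azine at nitrogen by an alkyl halide. Partner A is `c1cc[n:1]cc1`, which bears N1, and partner B is `[Cl:6][CH2:3]C1CC1`, which bears C3 and Cl6. Partner A has a ring of six atoms, five carbons and one nitrogen. Partner B has a ring of three carbons. C3 is the methylene carbon that bears Cl6 and links to that ring. On the product side N1 bears a formal positive charge and Cl6 stands alone as chloride. Two bonds change: N1-C3 forms and C3-Cl6 breaks.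

The forecaster reasoned that a primary chloride should leave the back of C3 easy to reach. It expected the three-membered ring to give some electron density to the positive charge developing at C3 and to ease the barrier. The forecaster assumed that the lone pair of N1 would sit in the ring plane and be less available than that of an aliphatic tertiary amine. It judged pyridine a moderate nucleophile and chloride a fair leaving group. The forecaster thought that the surrounding medium would stabilise the developing ion pair and keep the barrier from being prohibitive. The forecaster concluded that the barrier from the encounter complex should lie near the middle of the range for such quaternizations.

For the transition state, the forecaster reasoned that a charge-separating substitution would come somewhat later than a symmetric exchange. It expected C3-Cl6 to stretch until the medium could stabilise the departing chloride, with N1-C3 drawn close to its final length. The forecaster concluded that both bonds would have come comparably far and that the transition state would be central.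

For the calculation, unless something else is named, an energy here is a free energy (harmonic, 1 M) at ωB97X-D/def2-TZVP on geometries from B3LYP-D3(BJ)/ma-def2-SVP (with p functions on hydrogen) in a conductor-like polarizable continuum model of acetonitrile, and a barrier is counted from the complex of the two partners; the geometries were optimised in that medium too. Of the frontier orbitals of the two partners, the gap from the HOMO of partner B to the LUMO of partner A at B3LYP-D3(BJ)/ma-def2-SVP (with p functions on hydrogen), 6.8 eV, is smaller than the gap from the HOMO of partner A to the LUMO of partner B at B3LYP-D3(BJ)/ma-def2-SVP (with p functions on hydrogen), 7.4 eV. In the calculation, with the saddle point and the minima on both sides kept as optimised at B3LYP-D3(BJ)/ma-def2-SVP (with p functions on hydrogen), the barrier in free energy (harmonic, 1 M) above the complex of the two partners in a conductor-like polarizable continuum model of acetonitrile comes to 15.1 kcal/mol at B3LYP-D3(BJ)/ma-def2-SVP (with p functions on hydrogen), 23.1 kcal/mol at M06-2X/def2-TZVP, 21.5 kcal/mol at PBE0-D3(BJ)/def2-TZVP, 22.6 kcal/mol at ωB97M-V/def2-TZVP and 22.9 kcal/mol at ωB97X-D/def2-TZVP. The blind forecast of 25.0 kcal/mol for the barrier in free energy (harmonic, 1 M) above the complex of the two partners at ωB97X-D/def2-TZVP//B3LYP-D3(BJ)/ma-def2-SVP (with p functions on hydrogen) in a conductor-like polarizable continuum model of acetonitrile was 2.1 kcal/mol too high. The whole step carries a reaction energy of -13.6 kcal/mol in free energy (harmonic, 1 M) between the minima at the two ends of the path at ωB97X-D/def2-TZVP//B3LYP-D3(BJ)/ma-def2-SVP (with p functions on hydrogen) in a conductor-like polarizable continuum model of acetonitrile.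

Along the path the bonds change in one stage. The saddle point has a single imaginary frequency of 290i cm-1. Of the stretching of the two forming and breaking bonds in the imaginary mode, N1-C3 makes up 45%. The optimised structures give C3-Cl6 measuring 1.85 Å at the reactant end of the path and then C3-Cl6 measuring 2.42 Å at the transition state. The forecast of 2.40 Å for C3-Cl6 was 0.02 Å too short, which counts as a hit. The new bond shows N1-C3 measuring 2.36 Å, next to N1-C3 measuring 1.49 Å at the product end of the path. The blind forecast of 2.10 Å for N1-C3 at the transition state was 0.26 Å too short.

For the question of how far each bond has come, by bond order is meant the Wiberg bond order in the IAO basis, by charge the IAO charge, at B3LYP-D3(BJ)/ma-def2-SVP (with p functions on hydrogen). Along the path N1 has a charge of -0.33 e on N1 at the reactant end of the path and then a charge of -0.23 e on N1 at the transition state. Cl6 has a charge of -0.20 e on Cl6 at the reactant end of the path and then a charge of -0.69 e on Cl6 at the transition state. Between the partners, partner A has given up 0.17 e of charge at the transition state, and partner B has taken up 0.17 e of charge at the transition state. The two bonds themselves show a bond order of 0.21 for N1-C3 at the transition state and a bond order of 0.41 for C3-Cl6. N1-C3 has made 23% of its change in bond order, and C3-Cl6 has made 56% of its change in bond order. The two bonds have thus advanced less evenly than the forecaster expected, with C3-Cl6 ahead. On average the two forming and breaking bonds stand at 40% of their change in bond order, beside a synchronicity of 0.58 at the transition state. The blind forecast that the transition state would be central does not hold: the transition state is early.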